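Begin with what the forecaster could see: the structures, the bonds that change, the level and the medium. Numbers of the calculation stayed hidden from it. You now have the same view: `c1c2CCCCc2cc(c1)-c1n2c(ncn2)[n:2]cc1.[CH2:1]([Br:8])c1ccc(F)cc1>>[n+:2]1([CH2:1]c2ccc(cc2)F)ccc(-c2cc3CCCCc3cc2)n2ncnc12.[Br-:8]`. On the left you have two neutral molecules, and on the right a cation and a bromide anion. C1 is the methylene carbon between the fluorinated ring and Br8. The new bond is N2-C1, and C1-Br8 breaks.

The change drawn is a halide displacement at carbon by the ring nitrogen of a pyridine-type heteroarene.

How high should the barrier be? The forecaster reasoned that turning two neutral partners into a cation and a bromide anion would be costly. It expected the benzylic position to lower the barrier, with the aromatic ring supporting partial positive charge at C1. The forecaster judged that the para fluorine would have no net effect. It thought that the fused triazole ring would make N2 a fairly poor nucleophile. It also expected the positive charge to spread over the bicyclic system and into the tetrahydronaphthyl group.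

And what should the transition state look like? The forecaster reasoned that the carbon-bromine bond would need considerable stretching before ionic attraction could compensate. It judged that a weak nucleophile would have to approach C1 fairly closely. It also expected the benzylic transition state to keep that contact somewhat stretched.

Now turn to the calculation. OrbMol v2 (a neural network potential) produced the geometries and energies. The measure is gas-phase electronic energy, from the partners' complex, if nothing else is said.

How high is the climb, then? You get a 38.9 kcal/mol barrier. The blind forecast of 21.0 kcal/mol for the barrier lies 17.9 kcal/mol under the calculated value. A single initial conformer lies behind the barrier.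

Take N2-C1, the bond that forms. Bond orders (Wiberg) and charges come from GFN2-xTB. Your reference here is N2-C1 measuring 1.49 Å in the path's last minimum. The optimised structure shows N2-C1 with a bond order of 0.48 in the transition state and N2-C1 measuring 1.87 Å in the transition state. The forecast of 2.05 Å for N2-C1 is 0.18 Å longer than the calculated value.

What about the bond that breaks? You begin with a C1-Br8 distance of 1.96 Å at the reactant end. The computed structure shows C1-Br8 with a bond order of 0.31 at the saddle and C1-Br8 measuring 2.67 Å at the saddle. The guess of 2.50 Å for C1-Br8 is 0.17 Å shorter than the calculated value. The potential imitates ωB97M-V/def2-TZVPD.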